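The bonds to be made and broken are read from the labelled reaction `CC(=O)[N-:5]/[N+:2](C)=[N:8]/C(F)(F)F.C[C:9]#[CH:4]>>CC(=O)[N:5]1[N:2](C)[N:8](C(F)(F)F)[CH:4]=[C:9]1C`. The step drawn here, read from left to right, is a 1,3-dipolar cycloaddition of an azimine to an alkyne. The left side holds two molecules. The azimine `CC(=O)[N-:5]/[N+:2](C)=[N:8]/C(F)(F)F` is an open chain of three nitrogen atoms with N2 in the middle; it is drawn with a negative formal charge on N5, a positive formal charge on N2 and a double bond between N2 and N8. The alkyne `C[C:9]#[CH:4]` has its triple bond between C9 and C4. The right side holds one molecule, `CC(=O)[N:5]1[N:2](C)[N:8](C(F)(F)F)[CH:4]=[C:9]1C`, a ring of five atoms that carries no formal charge. Two bonds form, and each joins an end of the nitrogen chain to a carbon of the alkyne. In the new bond N8-C4, N8 bears the trifluoromethyl group and C4 bears a hydrogen atom. In the new bond N5-C9, N5 bears the acetyl group and C9 bears a methyl group. N2, between the two ends, bears the other methyl group. No bond breaks outright on the way to the product side. N8-N2 drops to a single bond, and C4-C9, drawn triple on the left, is drawn double on the right. Energies, geometries and harmonic frequencies alike come from B3LYP-D3(BJ)/def2-SVP, gas phase; each reaction energy is the difference between the separate, relaxed molecules of the two sides: what the product side has, less what the reactant side has; throughout this class two molecules become one. For this step the calculation gives a reaction energy of -67.6 kcal/mol in electronic energy and of -63.0 kcal/mol with zero-point energy: its correction is +4.6 kcal/mol. Every vibration keeps some energy even at absolute zero, its zero-point energy; one molecule made from two has more vibrations than the two had together. Leaving the class aside and counting all 22,029 computed steps in which two molecules become one, none larger than 28 non-hydrogen atoms, the corrections centre on a median of +4.5 kcal/mol, with four in five between +3.4 kcal/mol and +5.6 kcal/mol; so a step of no known class is estimated by its electronic reaction energy plus 4.5 kcal/mol, with 1.1 kcal/mol as the margin. That margin comes from the classes counted, most of them cycloadditions, and holds less often outside them. Counting this class alone, 413 steps give a median correction of +4.1 kcal/mol, four in five between +3.6 kcal/mol and +4.5 kcal/mol; this step lies over that range. The reaction energy with zero-point energy of a further step of this class is estimated by its electronic reaction energy plus 4.1 kcal/mol, the margin being 0.5 kcal/mol (how far that range reaches from its median); the margins told here describe the correction's spread, not the reaction energy's accuracy. Worked on this step, the rule by the count of molecules gives -63.1 kcal/mol; computed: -63.0 kcal/mol; 0.1 kcal/mol apart, inside the count's margin of 1.1 kcal/mol. The class's rule yields -67.6 kcal/mol plus 4.1 kcal/mol, that is -63.5 kcal/mol, and leaves 0.5 kcal/mol to the computed -63.0 kcal/mol: inside the class's margin of 0.5 kcal/mol; on this step the rule by the count of molecules is the closer of the two; since the class's margin is the longer side of the class's range, a step beyond the end nearer the median can still lie inside that margin.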